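Take nothing on trust, the drawing included. Two bonds have to be made in `C1CC1[N+:9](=[CH2:6])[O-:3].CC(C)C[C:2]#[CH:4]>>CC(C)C[C:2]1=[CH:4][O:3][N:9](C2CC2)[CH2:6]1`: C6-C2 and O3-C4. The step drawn here, read from left to right, is a 1,3-dipolar cycloaddition of a nitrone to an alkyne. Now check the atoms one by one. In `[CH2:6]=[N+:9]([O-:3])C1CC1`, N9 carries a formal positive charge, O3 a formal negative charge, and C6 is a methylene end tied to N9 by a double bond; a cyclopropyl group stands on N9. In `[CH:4]#[C:2]CC(C)C`, C4 is the terminal carbon of a triple bond, with one hydrogen, and C2 carries the isobutyl group. The right-hand side is `CC(C)C[C:2]1=[CH:4][O:3][N:9](C2CC2)[CH2:6]1`, with a ring of five atoms. Walk round it and every link can be checked: C2, C4, O3, N9, C6, and back to C2. C6 goes to C2, the carbon with the side chain, and O3 goes to C4, the carbon with the hydrogen. C6-N9 drops to a single bond. C2-C4, a triple bond on the left, stands as a double bond on the right. Neither of these two breaks: C6 stays on N9, and C2 stays on C4. O3 stays on N9 as well.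

Two conventions have to be laid open before any number is believed. The level is B3LYP-D3(BJ)/def2-SVP in the gas phase, the energies are given in electronic energy and a barrier is counted from the complex of the two partners, unless something else is named. Charges are IAO charges and bond orders are Wiberg bond orders in the IAO basis.

How far apart do C6 and C2 stand, and O3 and C4, at a point on the climb? 26% into the stretch of the path in which the bonds change, the electronic energy at B3LYP-D3(BJ)/def2-SVP in the gas phase stands at 15.4 kcal/mol above the complex of the two partners; C6-C2 is 2.34 Å long (bond order 0.19), O3-C4 is 2.27 Å long (0.17). Where does the transition state lie? The transition state lies at 41% of the stretch of the path in which the bonds change. How high is it? The calculation gives a barrier of 17.7 kcal/mol at B3LYP-D3(BJ)/def2-SVP in the gas phase, in electronic energy, above the complex of the two partners. Beside it stands a barrier of 20.7 kcal/mol at ωB97M-V/def2-TZVP//B3LYP-D3(BJ)/def2-SVP in the gas phase, in electronic energy, above the complex of the two partners. How far have the bond changes come there? Judged by how far the bond changes have come at the transition state, 33% on average (under 40% early, over 60% late), the transition state is early; the per cent of the stretch says where it lies on the way, which is another measure. Along the path the bonds change in one stage.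

What, then, of C6-C2 and O3-C4 on the far side of the saddle? 74% into the stretch of the path in which the bonds change, the electronic energy at B3LYP-D3(BJ)/def2-SVP in the gas phase stands at 1.4 kcal/mol below the complex of the two partners; C6-C2 is 1.72 Å long (bond order 0.83), O3-C4 is 1.79 Å long (0.74). The path goes on beyond the point at 74% of that stretch: the energy there is still 36.3 kcal/mol above the minimum at the product end of the path. The step comes out with a reaction energy of -37.7 kcal/mol at B3LYP-D3(BJ)/def2-SVP in the gas phase, in electronic energy, between the minima at the two ends of the path.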